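`C[C:9]([O:8][CH2:5][C:7](c1ccncc1)=[CH2:6])=[S:4]`

Drawing first: a methyl group sits on C9, and a pyridine ring sits on C7, attached through the ring carbon opposite its nitrogen. The reaction as drawn: `C[C:9]([O:8][CH2:5][C:7](c1ccncc1)=[CH2:6])=[S:4]>>C[C:9](=[O:8])[S:4][CH2:6][C:7](c1ccncc1)=[CH2:5]`. The step drawn here, read from left to right, is a [3,3] rearrangement of an O-allylic thiono compound to the S-allylic thiolo compound, drawn as one step. The left side is the thiono compound: C9 is double-bonded to S4 and single-bonded to O8, O8 is joined to the methylene carbon C5, and C5 is bonded to C7, which is double-bonded to the methylene end C6. The right side is the thiolo compound, with S4 joined to C6 and C5 as the methylene end. S4-C6 forms and O8-C5 breaks. C9-O8 rises to a double bond and S4-C9 drops to a single bond. On the allyl side, C5-C7 rises to a double bond and C7-C6 drops to a single bond. At the saddle point the reacting atoms S4, C9, O8, C5, C7 and C6 form a ring of six atoms, in a chair shape. The geometries are those optimised in the gas phase, and a solvent model enters by single-point energies on them; every barrier is taken from the reactant at its lowest located minimum; the level is B3LYP-D3(BJ)/def2-SVP throughout, and the kind of energy is electronic. This step has a barrier of 29.2 kcal/mol in the gas phase and one of 27.8 kcal/mol in a conductor-like polarizable continuum model of toluene, a shift of -1.4 kcal/mol with the change of medium. Across the 367 steps counted in this class, the shift of the barrier has -0.9 kcal/mol as its median and -1.3 kcal/mol to -0.3 kcal/mol as the span of eight in ten; this step is one of the counted; it lies below that span. Where a further step of this class comes in, take 0.9 kcal/mol off the value in the gas phase, and the result estimates that step's barrier in the conductor-like model of toluene, plus or minus 0.6 kcal/mol (so far does the span reach from its median); the margin tells how well the one medium's barrier can stand in for the other's, nothing on the continuum model's accuracy; the margin of this class is larger than half of its median shift (0.6 kcal/mol against 0.9 kcal/mol): in eight of ten counted steps the barrier shifts the same way, by -1.3 kcal/mol at one end and -0.3 kcal/mol at the other. This step's barrier by the rule is 29.2 kcal/mol less 0.9 kcal/mol, which is 28.3 kcal/mol; in the conductor-like model of toluene the calculation finds 27.8 kcal/mol, so that 0.5 kcal/mol lies between the two, inside the margin; had nothing been taken off, 1.4 kcal/mol would lie between the two; the margin goes by the span's longer side, so a step past the end that lies nearer the median may still be inside it.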